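The question is how high the barrier of the step `C[NH:2]/[C:7](O)=[N:1]\[CH2:9]C>>C[NH:2][CH2:9]C.O[C:7]#[N:1]` lies and what its transition state looks like.

The forecaster thought of an intramolecular alkyl transfer with fragmentation. The structures show what has to happen. In the reactant, C7 carries the hydroxyl group and is bonded to both nitrogens, by a double bond to N1 and by a single bond to N2. N1 bears the ethyl group through its methylene carbon C9, and N2 bears a methyl group. In the products, C9 is bonded to N2, while C7 and N1 belong to the cyano group and the hydroxyl group stays on C7. C9-N2 forms, C9-N1 breaks and N2-C7 breaks.

The forecaster reasoned that C9 would have to move through a ring of four atoms, C9, N1, C7 and N2, because N2 would have to reach across C7. It expected N2 to attack C9 from the side, so that the substitution at this saturated carbon would be strongly bent and poorly stabilized. The forecaster argued that delocalization of the lone pair of N2 into the amidine system would weaken N2 as a nucleophile. It reasoned that the nitrile would become a good leaving group only once N2-C7 was largely broken. The hydroxyl group and the methyl group were thought to help slightly, and neither was expected to remove the cost of a four-centred transfer of a saturated carbon. The forecaster judged the barrier from these costs. C9 should sit roughly midway between the two nitrogens, and both partial bonds should be stretched and of similar length. The forecaster pictured N2-C7 as already advanced at that point, and it concluded that the transition state should lie near the middle of the path.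

Now the energies. For all of them, the level is ωB97M-V/def2-TZVP//B3LYP-D3(BJ)/def2-SVP in the gas phase and the energies are given in electronic energy, unless something else is named; a barrier is counted from the minimum at the reactant end of the path. The calculation gives a 93.3 kcal/mol barrier in electronic energy above the minimum at the reactant end of the path at ωB97M-V/def2-TZVP//B3LYP-D3(BJ)/def2-SVP in the gas phase. The blind forecast of 52.0 kcal/mol for the barrier in electronic energy above the minimum at the reactant end of the path at ωB97M-V/def2-TZVP//B3LYP-D3(BJ)/def2-SVP in the gas phase lies 41.3 kcal/mol under the calculated value. Between the two ends of the path stands a reaction energy in electronic energy between the minima at the two ends of the path at ωB97M-V/def2-TZVP//B3LYP-D3(BJ)/def2-SVP in the gas phase that comes to 29.2 kcal/mol.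

The geometry of the saddle point comes next, bond by bond. For the new bond, beside a C9-N2 distance of 1.46 Å at the product end of the path, the optimised structure has a C9-N2 distance of 2.11 Å at the transition state. The forecast of 2.10 Å for C9-N2 is 0.01 Å shorter than the calculated value and counts as a hit. In the bond that breaks at the ethyl group, a C9-N1 distance of 1.44 Å at the reactant end of the path stands against a C9-N1 distance of 2.33 Å at the transition state. The forecast of 2.05 Å for C9-N1 is 0.28 Å shorter than the calculated value. The bond from C7 to the methylated nitrogen shows an N2-C7 distance of 1.39 Å at the reactant end of the path beside an N2-C7 distance of 1.47 Å at the transition state.

How far has the electronic structure come at this point? The bond orders are of Wiberg's kind, in the IAO basis and the charges are IAO charges, at B3LYP-D3(BJ)/def2-SVP. On N1 stands a charge of -0.42 e on N1 at the reactant end of the path, beside a charge of -0.55 e on N1 at the transition state. On C7 stands a charge of 0.42 e on C7 at the reactant end of the path, beside a charge of 0.32 e on C7 at the transition state. The three bonds that form or break show a bond order of 0.41 for C9-N2, a bond order of 0.36 for C9-N1 and a bond order of 0.88 for N2-C7. The bond inside the coming cyano group has a bond order of 2.05 for C7-N1.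

The motion across the saddle point is a single imaginary frequency of 579i cm-1. C9-N2 makes up 58% of the stretching of the three forming and breaking bonds in the imaginary mode, and C9-N1 makes up 38% of the stretching of the three forming and breaking bonds in the imaginary mode. As for progress, C9-N2 stands at 41% of its change in bond order at the transition state, C9-N1 stands at 65% of its change in bond order, and N2-C7 stands at 22% of its change in bond order. The breaking of N2-C7 is thus less advanced than the forecaster pictured. Along the path the bonds change in one stage. The three forming and breaking bonds have made 42% of their change in bond order on average at the transition state. The blind forecast that the transition state would be central holds: the saddle point is central.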